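Let us start with what stands on the board, `CC(=O)O[C:1]1=[C:4](C)[CH2:3][S:2](=O)(=O)[CH2:6]1`. It is a five-membered ring that holds one sulfur atom, S2, and four carbons. S2 carries two oxygen atoms outside the ring and is flanked by two methylene groups, C3 and C6. Opposite the sulfur lies the ring's double bond, between C1 and C4. C1 bears the acetoxy group through its oxygen, and C4 bears a methyl group. So the two methylene carbons differ in their neighbours: C3 is attached to the methyl-bearing carbon, C6 to the acetoxy-bearing one.

Now we write the products beside it: the open-chain diene `[CH2:3]=[C:4](C)[C:1](=[CH2:6])OC(C)=O` and sulfur dioxide, `O=[S:2]=O`. Reading across, we see what has to happen. C3-S2 breaks and C6-S2 breaks, and with that the sulfur leaves with its two oxygens. C3-C4 rises to a double bond, C1-C6 rises to a double bond, and C4-C1 drops to a single bond. The acetoxy and methyl groups stay where they are and end up on the two inner carbons of the diene.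

All of this is a single step with a single saddle point. What we want from it is a height. How high is the barrier, and how far does the answer differ when the same stationary points are evaluated at other levels? Before any number goes on the board we fix the convention: energies are given in electronic energy at B3LYP-D3(BJ)/def2-SVP in the gas phase, unless something else is named, and a barrier is counted from the reactant at its lowest located minimum.

At the geometry's own level, the extrusion shows a barrier in electronic energy above the reactant at its lowest located minimum at B3LYP-D3(BJ)/def2-SVP in the gas phase that comes to 21.3 kcal/mol. On the product side of the same step we write down a 9.0 kcal/mol reaction energy in electronic energy between the separate, relaxed molecules of the two sides at B3LYP-D3(BJ)/def2-SVP in the gas phase.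

Next we change the level and keep the basis set. The single points yield a barrier in electronic energy above the reactant at its lowest located minimum at PBE0-D3(BJ)/def2-SVP//B3LYP-D3(BJ)/def2-SVP in the gas phase that comes to 29.0 kcal/mol, and beside it stands a 21.0 kcal/mol reaction energy in electronic energy between the separate, relaxed molecules of the two sides at PBE0-D3(BJ)/def2-SVP//B3LYP-D3(BJ)/def2-SVP in the gas phase. As for the shift, set against B3LYP-D3(BJ)/def2-SVP, PBE0-D3(BJ)/def2-SVP//B3LYP-D3(BJ)/def2-SVP raises the barrier, counted from the reactant at its lowest located minimum, by 7.7 kcal/mol, both in electronic energy in the gas phase.

Then we move on to the triple-zeta basis set. Here the calculation has a barrier in electronic energy above the reactant at its lowest located minimum at PBE0-D3(BJ)/def2-TZVP//B3LYP-D3(BJ)/def2-SVP in the gas phase that comes to 34.5 kcal/mol, and for the two sides of the step a 26.7 kcal/mol reaction energy in electronic energy between the separate, relaxed molecules of the two sides at PBE0-D3(BJ)/def2-TZVP//B3LYP-D3(BJ)/def2-SVP in the gas phase. For this last entry on the board, set against B3LYP-D3(BJ)/def2-SVP, PBE0-D3(BJ)/def2-TZVP//B3LYP-D3(BJ)/def2-SVP raises the barrier, counted from the reactant at its lowest located minimum, by 13.2 kcal/mol, both in electronic energy in the gas phase. Outside that comparison, ωB97M-V/def2-TZVP, which benchmarks usually find more accurate, gives this step a barrier of 35.3 kcal/mol and a reaction energy of +18.2 kcal/mol on the same geometries.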